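`C=CC[C@@H]1C[C@@H:1]2[CH:3]=[N:8][C@@:6]1(C)[N:9]=[N:5]2`

C6-N9 and N5-C1 are the two bonds to be broken in `C=CC[C@@H]1C[C@@H:1]2[CH:3]=[N:8][C@@:6]1(C)[N:9]=[N:5]2>>C=CC[C@@H]1C[CH:1]=[CH:3][N:8]=[C:6]1C.[N:5]#[N:9]`. As drawn, from left to right, this step is a retro-Diels-Alder loss of dinitrogen from the bridged adduct of an azine and an alkene or allene. The reactant `C=CC[C@@H]1C[C@@H:1]2[CH:3]=[N:8][C@@:6]1(C)[N:9]=[N:5]2` is a bicycle whose bridgeheads are C1 and C6, linked by three bridges of two atoms each: N9 and N5, C3 and N8, and a pair of unlabelled carbons. Two molecules stand on the product side: `C=CC[C@@H]1C[CH:1]=[CH:3][N:8]=[C:6]1C` is a six-membered ring with N8 as its one nitrogen atom, and `[N:5]#[N:9]` is dinitrogen, built from N5 and N9. Breaking C6-N9 and N5-C1 frees the nitrogen bridge at both of its ends. No pair of atoms is joined on the product side that stood apart in the reactant; the changes named next lie between atoms already bonded. N9-N5, drawn double in the reactant, is a triple bond in the product. C1-C3 rises to a double bond and C3-N8 drops to a single bond, while C6-N8 rises to a double bond. C6 carries a methyl group, C1 and C3 carry one hydrogen atom each, and the allyl group stands on the ring carbon next to C6. C1 and C6 are stereocentres as drawn in the reactant; on the product side both are doubly bonded carbons. Throughout this class one molecule becomes two; a single level serves throughout, B3LYP-D3(BJ)/def2-SVP in the gas phase, for geometries and harmonic frequencies too; for both reaction energies the reactant side's energy is taken off the product side's: a difference between the separate, relaxed molecules of the two sides; free energies are for ideal gases at 298.15 K, each species at 1 atm. In electronic energy the reaction energy is -31.8 kcal/mol, in free energy -47.6 kcal/mol: this step's correction comes to -15.8 kcal/mol. One molecule ends as two, so vibration has turned into free motion: the entropy term alone comes to -13.4 kcal/mol; zero-point energy and thermal enthalpy make up the other -2.4 kcal/mol of the correction. Class aside, over 8,144 computed steps in which one molecule becomes two, none larger than 24 non-hydrogen atoms, the corrections centre on a median of -15.1 kcal/mol, with four in five between -17.1 kcal/mol and -13.3 kcal/mol; where no class is known, take 15.1 kcal/mol off the electronic reaction energy and keep a margin of 2.0 kcal/mol. That margin comes from the steps counted, most of which lose a small molecule, and does not hold for every class: many steps that split a molecule take off about 18 kcal/mol. In this one class 538 steps are counted: median correction -15.3 kcal/mol, four fifths of them between -15.8 kcal/mol and -14.9 kcal/mol; this step lies at the lower end of that range. The class's rule gives a further step's reaction energy in free energy as its electronic reaction energy less 15.3 kcal/mol, give or take 0.5 kcal/mol, as far as that range reaches from the median; a margin here is on the correction alone, not on the reaction energy's own accuracy. This step by the coarser rule: -46.9 kcal/mol, against -47.6 kcal/mol from the calculation, a gap of 0.7 kcal/mol, inside that rule's margin of 2.0 kcal/mol. With the class's median instead, -31.8 kcal/mol less 15.3 kcal/mol makes -47.1 kcal/mol, 0.5 kcal/mol away from the computed -47.6 kcal/mol, inside the class's margin of 0.5 kcal/mol; the nearer estimate is the class's.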